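`O=C(C(F)(F)F)[C:6]1=[CH:7][C:5](=O)[C@@H:3]1F`

C3 carries a fluorine atom and a hydrogen atom, and its two ring neighbours are C5 and C6. C5 is a ketone carbon, with a doubly bonded oxygen atom. C6 carries the trifluoroacetyl group, a second ketone carbonyl that ends in a trifluoromethyl group. C7 carries a hydrogen atom and links C6 to C5. The reactant `O=C1C=C(C(=O)C(F)(F)F)[C@H]1F` is thus a four-membered carbocycle with one double bond and one carbonyl group in the ring, and the trifluoroacetyl group is its one carbon substituent. With its atoms labelled it is `O=C(C(F)(F)F)[C:6]1=[CH:7][C:5](=O)[C@@H:3]1F`, and the labelled carbon bearing fluorine is its one stereocentre as drawn.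

The whole change is written `O=C(C(F)(F)F)[C:6]1=[CH:7][C:5](=O)[C@@H:3]1F>>O=C(C(F)(F)F)/[C:6]([CH:7]=[C:5]=O)=[CH:3]\F`. Reactant and product are isomers: the same atoms appear on both sides, and one ring bond is cut. C5-C3 breaks, and the ring opens to a chain. C5-C7 rises to a double bond. C6-C3 rises to a double bond. C7-C6 drops to a single bond.

The product `O=C=C/C(=C/F)C(=O)C(F)(F)F` is an open-chain ketene, labelled `O=C(C(F)(F)F)/[C:6]([CH:7]=[C:5]=O)=[CH:3]\F`. The oxygen atom stays on C5, which is now the ketene carbon at one end of the chain. The hydrogen atom stays on C7, the carbon next to the ketene carbon. The trifluoroacetyl group stays on C6, and this atom is now the branch point, with C7, C3 and the acyl carbon as its three neighbours. The fluorine and hydrogen atoms stay on C3, now the terminal carbon of an alkene. The stereocentre of the reactant is gone, and the alkene as drawn has its fluorine atom cis to the trifluoroacetyl group.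

30 reactions that we have computed ourselves make up a card of this reaction's class: each, as drawn, an electrocyclic ring opening of a cyclobutenone to a vinylketene, each with a path that joins its two ends; all of them start from a 4-fluorocyclobutenone with a group at position 3. Energies are electronic energies at ωB97M-V/def2-TZVP//B3LYP-D3(BJ)/def2-SVP in the gas phase; a barrier counts from the minimum at the reactant end of the path. The card's median barrier is 26.0 kcal/mol, and eight of ten of its barriers lie between 24.6 kcal/mol and 38.5 kcal/mol. The card's test on itself: each member is left out in turn and given the median of the others; the mean absolute error is 3.0 kcal/mol, and 77% of the estimates lie within two kcal/mol. For this reaction the estimate, the median of the other members, is 26.0 kcal/mol. Calculated, the barrier is 26.0 kcal/mol. This barrier lies inside the span in which eight of ten of the card's barriers lie. The estimate came out exactly right, to the tenth; the card's mean error is 3.0 kcal/mol. At the saddle point, C5-C3 measures 2.07 Å to 2.12 Å in eight of ten of the card's reactions, 2.10 Å by the card's estimate and 2.06 Å in the calculation. The saddle point is central, judged by how far the bond changes have come.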